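`CC[N+:6](=[CH2:3])[O-:4].C[C:9](C)=[CH:7]C(F)(F)F`

Trust a drawing for what it shows and for nothing beyond that. Five atoms make up the ring in which the bonds change: C3, N6 and O4 of one molecule, C7 and C9 of the other. The step as drawn is `CC[N+:6](=[CH2:3])[O-:4].C[C:9](C)=[CH:7]C(F)(F)F>>CC[N:6]1[CH2:3][C@@H:7](C(F)(F)F)[C:9](C)(C)[O:4]1`. The step drawn here, read from left to right, is a 1,3-dipolar cycloaddition of a nitrone to an alkene.

In the nitrone `CC[N+:6](=[CH2:3])[O-:4]`, C3 is a methylene end joined to N6 by a double bond. N6 carries the ethyl group and a formal positive charge, and O4, bonded to N6, carries a formal negative charge. In the alkene `C[C:9](C)=[CH:7]C(F)(F)F`, a double bond joins C7 and C9. C9 holds two methyl groups, and C7 holds a hydrogen and the trifluoromethyl group.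

Now read the two sides of the arrow against each other. C3 is bonded to C7 on the right, and O4 to C9, so two new bonds form, C3-C7 and O4-C9, and the molecule on the right holds a ring of five atoms. C3-N6 drops to a single bond, and C7-C9 drops to a single bond. N6-O4 is drawn as a single bond on both sides of the arrow. The transition state in question is the endo one, with the trifluoromethyl group as the reference group. The drawing leaves open how high the path climbs and where the atoms stand along it. Those matters belong to the calculation.

The terms come first: here the level is B3LYP-D3(BJ)/def2-SVP in the gas phase, energies are told in electronic energy and a barrier is measured from the complex of the two partners, save where something else is named. By bond order is meant the Wiberg bond order in the IAO basis, by charge the IAO charge.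

Where, then, does the transition state lie? 51% of the stretch of the path in which the bonds change lies before the transition state.

How far apart do C3 and C7 stand at that point, and O4 and C9? The point at 51% of the stretch of the path in which the bonds change has an electronic energy at B3LYP-D3(BJ)/def2-SVP in the gas phase of 12.7 kcal/mol above the complex of the two partners, with 2.19 Å for C3-C7 (bond order 0.38), 2.08 Å for O4-C9 (0.35).

How much have the two forming bonds changed by then? The two forming bonds have made 38% of their change in bond order at the transition state, on average: by that measure (under 40% early, over 60% late) it is early; where it lies on the way, in per cent of the stretch, is another measure.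

How high is the climb to this point? The calculation finds a barrier that comes to 12.7 kcal/mol above the complex of the two partners, in electronic energy at B3LYP-D3(BJ)/def2-SVP in the gas phase. And at a second level? The same step shows a barrier that comes to 16.1 kcal/mol above the complex of the two partners, in electronic energy at ωB97M-V/def2-TZVP//B3LYP-D3(BJ)/def2-SVP in the gas phase.

The path runs in one stage.

Take C3-C7 and O4-C9 once more: how long are they on the other side of the barrier? The point at 97% of the stretch of the path in which the bonds change has an electronic energy at B3LYP-D3(BJ)/def2-SVP in the gas phase of 14.0 kcal/mol below the complex of the two partners, with 1.62 Å for C3-C7 (bond order 0.92), 1.59 Å for O4-C9 (0.83).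

At 97% of that stretch the path is not yet at its end: the energy there lies 7.2 kcal/mol above the minimum at the product end of the path. The step has a reaction energy of -21.2 kcal/mol between the minima at the two ends of the path, in electronic energy at B3LYP-D3(BJ)/def2-SVP in the gas phase.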